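The bonds to be made and broken stand in the drawn reaction, `[C-:6]#[O+:2].[H]/N=[CH:9]\[NH:4]N>>[H]/N=[CH:9]\[C:6](=[O:2])[NH:4]N`: C6-C9 forms, N4-C6 forms, and N4-C9 breaks. Sorted by what happens to the bonds, this step stands with steps that start from two molecules, from a public data set, recomputed alike, in which likewise a carbon-carbon bond forms, a carbon-nitrogen bond forms, a carbon-nitrogen bond breaks and a carbon-oxygen triple bond becomes a double bond. The sorting looks at the changing bonds and at which of them share an atom, at nothing beyond in the molecules; the members hold up to 10 non-hydrogen atoms. One molecule is carbon monoxide, `[C-:6]#[O+:2]`, with C6 and O2 joined by a triple bond, a formal negative charge on C6 and a formal positive charge on O2. The other, `[H]/N=[CH:9]\[NH:4]N`, is an open chain of one carbon and three nitrogens. Its C9 bears one hydrogen, a double bond to an imine nitrogen that carries a hydrogen of its own, and a single bond to N4; N4 bears one hydrogen and an amino group. The reacting atoms C6 and O2 come from the first molecule, N4 and C9 from the second. C6 comes to stand between N4 and C9, the two atoms that were directly bonded in the reactant. C6-O2 drops to a double bond, and both formal charges are gone. In the product, `[H]/N=[CH:9]\[C:6](=[O:2])[NH:4]N`, C6 is a carbonyl carbon bearing O2, C9 and N4; C9 bears C6 where it bore N4, and N4 bears C6 where it bore C9. Counted from the separated molecules: electronic energies, gas phase, geometries from B3LYP-D3(BJ)/def2-SVP throughout. This step's barrier is 72.3 kcal/mol at M06-2X/def2-TZVP and 73.1 kcal/mol at ωB97M-V/def2-TZVP: it moves by +0.8 kcal/mol. The class's own record, 68 steps computed alike: a median move of +0.5 kcal/mol, eight of ten from -0.4 kcal/mol to +1.3 kcal/mol: this step lies inside that span. In the median the class hardly moves, by +0.5 kcal/mol: what matters is the allowance; for a next step computed alike expect the barrier at ωB97M-V/def2-TZVP within 0.9 kcal/mol of its barrier at M06-2X/def2-TZVP plus the class's median: of the steps counted, eight of ten or more bear that out. On this step itself the barrier at M06-2X/def2-TZVP lies 0.8 kcal/mol from the one at ωB97M-V/def2-TZVP; the median added brings it to 72.8 kcal/mol, 0.3 kcal/mol away: within the allowance. The 68 steps counted include this step.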